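I look at what the forecaster could see: two structures, the changing bonds and the question asked. What it could not see was any number from the calculation. I write the step down: `O=C1CC[N+:1](=[CH2:3])[N-:2]1.c1coc([C:9]#[CH:8])c1>>O=C1CC[N:1]2[CH2:3][CH:8]=[C:9](c3ccco3)[N:2]12`.

The step drawn here, read from left to right, is a 1,3-dipolar cycloaddition of an azomethine imine to an alkyne.

Partner A is `[CH2:3]=[N+:1]1CCC(=O)[N-:2]1`, which bears N1, N2 and C3, and partner B is `[CH:8]#[C:9]c1ccco1`, which bears C8 and C9.

I read partner A now. Partner A is a five-membered ring with a ring carbonyl and two methylene groups. N1 and N2 are neighbours in that ring. N1 carries the plus charge and a double bond out of the ring to C3. N2 carries the minus charge and is joined to the carbonyl carbon. Partner B is a terminal alkyne. C8 is the end with the hydrogen, and C9 carries the furan ring.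

Now the product. C3-C8 forms. N2-C9 forms. C3-N1 drops to a single bond. The carbon-carbon triple bond between C8 and C9 ends as a double bond. The furan ring stays on C9. The product has no formal charges.

That much is drawing. What comes next are expectations, and they belong to the forecaster.

The forecaster reasoned that the furan ring on C9 could stabilise electron deficiency at that carbon. It reasoned that the alkyne should engage through C8, with C3 as the electrophilic carbon. The forecaster thought that the carbonyl next to N2 should damp its nucleophilicity. It concluded that C3-C8 should be clearly further along at the transition state and that N2-C9 should stay longer. The forecaster judged the dipole fairly reactive. It assumed that an alkyne would be a less willing partner than an electron-poor alkene and that the furan ring would add only mild activation. From that balance it guessed a figure for the barrier. The forecaster reasoned that an exothermic step with one bond clearly ahead should have a central transition state.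

Now I open the calculation. Is there a real saddle point between the partners? The optimised structure has a single imaginary frequency of 374i cm-1. The path has a single stage.

I go to the bond between the methylene carbon and the alkyne end. I read C3-C8 at 2.09 Å at the transition state. The forecast of 2.20 Å for C3-C8 is 0.11 Å longer than the calculated value and counts as a hit.

Then the nitrogen end. Here I find N2-C9 at 2.63 Å. The forecast of 2.45 Å for N2-C9 is 0.18 Å shorter than the calculated value.

I want the end points too. The path finishes with C3-C8 at 1.51 Å at the product end of the path and N2-C9 at 1.40 Å.

Lengths alone are one gauge. I commit to a second one. The bond orders are of Wiberg's kind, in the IAO basis and the charges are IAO charges, at B3LYP-D3(BJ)/def2-SVP. For the new bonds I read a C3-C8 bond order of 0.39 at the transition state and an N2-C9 bond order of 0.15. The two drawn multiple bonds stand at a C3-N1 bond order of 1.38 and a C8-C9 bond order of 2.44.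

I turn those orders into progress. C3-C8 stands at 37% of its change in bond order, and N2-C9 stands at 14% of its change in bond order. On average the two forming bonds stand at 26% of their change in bond order. The blind forecast that the transition state would be central does not hold: the transition state is early.

What does the motion through the saddle point do? Of the stretching of the two forming bonds in the imaginary mode, C3-C8 makes up 89%. Along the path N2-C9 lags behind C3-C8. The balance between the two bonds comes to a synchronicity of 0.53 at the transition state.

I check the frontier orbitals next. The gap from the HOMO of partner A to the LUMO of partner B at B3LYP-D3(BJ)/def2-SVP, 5.3 eV, is larger than the gap from the HOMO of partner B to the LUMO of partner A at B3LYP-D3(BJ)/def2-SVP, 4.5 eV.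

Energy remains, and I need its terms fixed. What follows is electronic energy at PBE0-D3(BJ)/def2-TZVP on geometries from B3LYP-D3(BJ)/def2-SVP in the gas phase, with each barrier counted from the separated molecules, wherever nothing else is named. Across the whole step the calculation has a reaction energy of -63.2 kcal/mol at PBE0-D3(BJ)/def2-TZVP//B3LYP-D3(BJ)/def2-SVP in the gas phase, in electronic energy, between the separate, relaxed molecules of the two sides.

How does the climb divide between reshaping the partners and their contact? The 9.8 kcal/mol of electronic energy to distort partner A, the 7.8 kcal/mol of electronic energy to distort partner B and the electronic interaction energy of -13.9 kcal/mol between them add up to the barrier of 3.7 kcal/mol in electronic energy above the separated molecules at B3LYP-D3(BJ)/def2-SVP in the gas phase.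

One figure remains. The climb comes out as a 6.2 kcal/mol barrier at PBE0-D3(BJ)/def2-TZVP//B3LYP-D3(BJ)/def2-SVP in the gas phase, in electronic energy, above the separated molecules. The blind forecast of 17.0 kcal/mol for the barrier in electronic energy above the separated molecules at PBE0-D3(BJ)/def2-TZVP//B3LYP-D3(BJ)/def2-SVP in the gas phase lies 10.8 kcal/mol over the calculated value. On the same geometries the more reliable ωB97M-V/def2-TZVP gives this step a barrier of 10.1 kcal/mol and a reaction energy of -60.0 kcal/mol.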